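"When `N#Cc1ccoc1` meets `C=CC(=O)OC`, in how many ways can the two molecules join, and how high is the barrier on each way?"

Let us begin with the drawing, and put the labels on it. In `N#C[c:2]1[cH:7][cH:8]o[cH:5]1` the ring holds four carbons and one oxygen, and the cyano group sits on C2. Two ring carbons are bound to the oxygen, C5 and C8, and these are the reacting ends of the ring. C5 is the direct neighbour of C2, the carbon with the cyano group. C8 has C7 as its neighbour, and both carry only hydrogen. In `COC(=O)[CH:4]=[CH2:6]` the ester group sits on C4, and C6 is the methylene end.

Each ring end takes one alkene carbon, and that allows two pairings. In the para pairing, C8-C4 and C5-C6 form, as in `N#C[c:2]1[cH:7][cH:8]o[cH:5]1.COC(=O)[CH:4]=[CH2:6]>>COC(=O)[C@H:4]1[C@H:8]2O[C@H:5]([C:2](C#N)=[CH:7]2)[CH2:6]1`. In the meta pairing, C8-C6 and C5-C4 form, as in `N#C[c:2]1[cH:7][cH:8]o[cH:5]1.COC(=O)[CH:4]=[CH2:6]>>COC(=O)[C@@H:4]1[C@H:5]2O[C@H:8]([CH:7]=[C:2]2C#N)[CH2:6]1`. Either way the product is a ring of six carbons bridged by the oxygen. In every path C7-C2 rises to a double bond, C8-C7 and C2-C5 drop to single bonds, and C4-C6 drops to a single bond.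

Each pairing also goes by two names, exo and endo, with the same bonds and different stereochemistry in the product. The para pairing gives `COC(=O)[C@@H]1C[C@@H]2O[C@H]1C=C2C#N` on the exo path and `COC(=O)[C@@H]1C[C@H]2O[C@@H]1C=C2C#N` on the endo path. The meta pairing gives `COC(=O)[C@H]1C[C@H]2C=C(C#N)[C@@H]1O2` on the endo path and `COC(=O)[C@@H]1C[C@H]2C=C(C#N)[C@@H]1O2` on the exo path. At all four transition states the reacting atoms form a ring of six atoms.

That leaves three open questions. How high is each barrier? Does the pairing or the exo and endo name make the difference? And how far has each new bond come at each transition state?

We need two conventions for the answers. By bond order is meant the Wiberg bond order in the IAO basis, at B3LYP-D3(BJ)/def2-SVP. Barriers are counted from the separated molecules; unless something else is named they are given in electronic energy, in the gas phase, at ωB97M-V/def2-TZVP//B3LYP-D3(BJ)/def2-SVP.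

Take the exo para path as far as its transition state. There, C8-C4 has made 30% of its change in bond order at the transition state of the exo para path, and C5-C6 has made 57% of its change in bond order. For the climb on this path, the calculation comes to a barrier of 19.3 kcal/mol in electronic energy above the separated molecules at ωB97M-V/def2-TZVP//B3LYP-D3(BJ)/def2-SVP in the gas phase on the exo para path.

Now change the pairing and the name at once. On the endo meta path, C8-C6 has made 53% of its change in bond order at the transition state of the endo meta path, and C5-C4 has made 39% of its change in bond order. This path shows a barrier of 17.6 kcal/mol in electronic energy above the separated molecules at ωB97M-V/def2-TZVP//B3LYP-D3(BJ)/def2-SVP in the gas phase on the endo meta path.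

Keep the endo name and return to the para pairing. In the optimised structure, C8-C4 has made 29% of its change in bond order at the transition state of the endo para path, and C5-C6 has made 57% of its change in bond order. The computed climb here is a barrier of 18.5 kcal/mol in electronic energy above the separated molecules at ωB97M-V/def2-TZVP//B3LYP-D3(BJ)/def2-SVP in the gas phase on the endo para path.

The fourth path is exo meta. Here C8-C6 has made 51% of its change in bond order at the transition state of the exo meta path, and C5-C4 has made 41% of its change in bond order. It has a barrier of 19.6 kcal/mol in electronic energy above the separated molecules at ωB97M-V/def2-TZVP//B3LYP-D3(BJ)/def2-SVP in the gas phase on the exo meta path.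

Now set the paths side by side, starting with the two endo paths: the barrier in electronic energy above the separated molecules at ωB97M-V/def2-TZVP//B3LYP-D3(BJ)/def2-SVP in the gas phase of the endo para path and that of the endo meta path lie 0.9 kcal/mol apart, which counts as about the same. The endo meta path and the endo para path lie too close to name a winner. Within the meta pairing, going from the exo meta path to the endo meta path lowers the barrier in electronic energy above the separated molecules at ωB97M-V/def2-TZVP//B3LYP-D3(BJ)/def2-SVP in the gas phase by 2.0 kcal/mol, from 19.6 kcal/mol to 17.6 kcal/mol. Within the para pairing, the barrier in electronic energy above the separated molecules at ωB97M-V/def2-TZVP//B3LYP-D3(BJ)/def2-SVP in the gas phase on the exo para path, 19.3 kcal/mol, and that on the endo para path, 18.5 kcal/mol, are about the same. The whole series spans a range of 2.0 kcal/mol between the lowest and the highest value of the barrier in electronic energy above the separated molecules at ωB97M-V/def2-TZVP//B3LYP-D3(BJ)/def2-SVP in the gas phase in the series.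

How evenly do the two new bonds share the work at each transition state? In rising order of the synchronicity at the transition state: the endo para path, 0.68, and the exo para path, 0.70, about the same; the endo meta path, 0.85, and the exo meta path, 0.88, about the same. Look closer at the para pairing: at the transition state of the exo para path, C8-C4 is less advanced than C5-C6, and at the transition state of the endo para path, C8-C4 is less advanced than C5-C6. And where does each transition state stand along its path? In the calculation, the transition state is central in all four paths.

What about the products, measured against the starting molecules? In rising order of the reaction energy in electronic energy between the separate, relaxed molecules of the two sides at ωB97M-V/def2-TZVP//B3LYP-D3(BJ)/def2-SVP in the gas phase: the endo meta path, -16.0 kcal/mol; the endo para path, -14.8 kcal/mol, and the exo meta path, -14.5 kcal/mol, and the exo para path, -14.5 kcal/mol, about the same.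

For comparison, the calculation also has a barrier of 13.5 kcal/mol in electronic energy above the separated molecules at B3LYP-D3(BJ)/def2-SVP in the gas phase on the endo meta path, beside a barrier of 13.6 kcal/mol in electronic energy above the separated molecules at B3LYP-D3(BJ)/def2-SVP in the gas phase on the endo para path.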